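`N#CC[N:5]=[N+:6]=[N-:7].CC(=O)[C:1](C)=[CH2:9]`

Two bonds have to be made here: N5-C1 forms, and N7-C9 forms. Nothing is cut away from either molecule. N5-N6 drops to a single bond, C1-C9 drops to a single bond, and every atom of both starting materials ends up in the one product. The whole reaction as drawn is `N#CC[N:5]=[N+:6]=[N-:7].CC(=O)[C:1](C)=[CH2:9]>>CC(=O)[C@:1]1(C)[N:5](CC#N)[N:6]=[N:7][CH2:9]1`.

The azide is `N#CC[N:5]=[N+:6]=[N-:7]`, a small organic azide. Its chain of three nitrogens runs N5, N6, N7. N5 is the end that carries the substituent, N6 is the middle atom with the formal plus charge, and N7 is the bare end with the formal minus charge. The substituent on N5 is a cyanomethyl group: a methylene carbon holding a cyano group, which puts the cyano group one carbon away from N5.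

The other molecule is `CC(=O)[C:1](C)=[CH2:9]`, a small unsaturated ketone. Its carbon-carbon double bond joins C1 and C9. C9 is a bare methylene end with two hydrogens. C1 is the substituted end, and it carries two groups: a methyl group and an acetyl group, whose carbonyl carbon is bonded straight to C1.

The product is `CC(=O)[C@:1]1(C)[N:5](CC#N)[N:6]=[N:7][CH2:9]1`. Its ring holds five atoms: three nitrogens in a row and two carbons. Going round from C1, the ring runs through N5, N6, N7 and C9 and back to C1, with a double bond drawn between N6 and N7. The cyanomethyl group stays on N5, which is now a ring nitrogen with three single bonds. The methyl and acetyl groups stay on C1, now a ring carbon with four single bonds and a stereocentre. C9 ends up as the ring methylene between N7 and C1. The ketone and the cyano group come through unchanged as drawn.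

As drawn, this reaction is a 1,3-dipolar cycloaddition of an azide to an alkene; a card of that class is counted over 47 such reactions that we have computed ourselves, each with a path that joins its two ends; all of them are computed here along the path that bonds the substituted carbon of the alkene to the substituted nitrogen of the azide, and pair an azide with a 1,1-disubstituted alkene. The level is ωB97M-V/def2-TZVP//B3LYP-D3(BJ)/def2-SVP in the gas phase, the energies are electronic, and a barrier counts from the separated molecules. Eight of ten barriers of the card lie between 16.1 kcal/mol and 21.1 kcal/mol; the median is 18.1 kcal/mol. With each member left out in turn, the median of the others misses its barrier by 2.1 kcal/mol on the mean and comes within two kcal/mol for 57% of them. Made without this reaction, the estimate is 18.3 kcal/mol. The calculation gives a barrier of 15.9 kcal/mol. This barrier lies under the lower end of the span in which eight of ten of the card's barriers lie. The estimate missed by 2.4 kcal/mol, too high; that is about as large as the card's mean error of 2.1 kcal/mol. At the saddle point, N5-C1 measures 2.15 Å to 2.27 Å in eight of ten of the card's reactions, 2.20 Å by the card's estimate and 2.19 Å in the calculation; N7-C9 measures 1.99 Å to 2.12 Å in eight of ten of the card's reactions, 2.06 Å by the card's estimate and 2.07 Å in the calculation. As judged by how far its bonds have changed, the saddle point is early.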